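On seeing the structures, the forecaster thought of a four-centre fragmentation. The reactant is `C#CCCC(=O)N(C)N`, labelled `C#[C:2][CH2:3][CH2:1][C:9](=O)N(C)N`. The alkyne carbon C2 is joined to the methylene C3, C3 to the methylene C1, and C1 to the carbonyl carbon C9 of the hydrazide. The products are `[CH2:3]=[CH2:1]` and `C#[C:2][C:9](=O)N(C)N`. Set side by side, the drawings say that C3-C2 breaks, C1-C9 breaks and C9-C2 forms, while C1-C3 rises to a double bond. The four reacting atoms make a ring of four at the transition state.

The forecaster reasoned that a shift of a saturated carbon group around four centres is orbitally unfavourable, so it expected a poorly stabilised transition state and a high barrier. It thought the neighbouring groups would help only slightly. In the forecaster's view the carbonyl on C9 could take up some charge as its old bond stretches, and the hydrazide nitrogen would feed electron density into that carbonyl. The forecaster judged the alkyne carbon a weak partner for the incoming acyl carbon, and it expected a cost for bending the linear carbon toward C9. None of this, the forecaster concluded, would change a difficult and largely even rearrangement. The forecaster pictured both bonds at C9 as long at the saddle point, and it guessed a central transition state.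

Now the calculated saddle point. Its geometry shows lengths of 1.62 Å for C9-C2 and 1.76 Å for C1-C9 and 1.90 Å for C3-C2 at the transition state. Around C9, C1-C9 at the transition state, 1.76 Å, is longer than C9-C2, 1.62 Å. For the question of how far each bond has changed, a convention is needed: the charges are IAO charges and the bond orders are of Wiberg's kind, in the IAO basis, at B3LYP-D3(BJ)/def2-SVP on the data set's geometries. The new bond appears as C9-C2 with a bond order of 0.75 at the transition state, and the two breaking bonds as C1-C9 with a bond order of 0.65 and C3-C2 with a bond order of 0.47. The future ethylene bond appears as C1-C3 with a bond order of 1.17. In shares of the change: C9-C2 has made 73% of its change in bond order, C1-C9 has made 32% of its change in bond order, and C3-C2 has made 56% of its change in bond order. Over the set, the three forming and breaking bonds have made 54% of their change in bond order on average. The charges give C9 with a charge of 0.38 e and C1 with a charge of -0.35 e.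

What remains is the height of the saddle point. For the energies, barriers are counted from the reactant as the data set optimised it on its own; unless something else is named they are given in electronic energy, in the gas phase, at B3LYP-D3/TZVP. The saddle point and the energies, at B3LYP-D3/TZVP, come from the RGD1 data set, which assigned the saddle point to this reaction with a trained classifier and reports no path followed from it at a DFT level; ours, on the data set's geometries, are the bond orders and charges, at B3LYP-D3(BJ)/def2-SVP. The calculation gives a barrier in electronic energy at B3LYP-D3/TZVP in the gas phase (above the reactant as the data set optimised it on its own) that comes to 103.4 kcal/mol. For the balance between the two sides it gives a reaction energy in electronic energy at B3LYP-D3/TZVP in the gas phase (between the molecules of the two sides, each as the data set optimised it on its own) that comes to 27.9 kcal/mol. The way back from ethylene and the alkynyl hydrazide has a reverse barrier of 75.5 kcal/mol in electronic energy at B3LYP-D3/TZVP in the gas phase (above the separate products, each as the data set optimised it on its own).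

The verdicts come item by item. On the new bond: the blind forecast of 2.05 Å for C9-C2 at the transition state came out 0.43 Å too long. On the bond from C9 to the methylene carbon: the forecast of 2.15 Å for C1-C9 came out 0.39 Å too long. On the look of the transition state: the blind forecast that the transition state would be central holds: the saddle point is central. On the barrier: the blind forecast of 68.0 kcal/mol for the barrier in electronic energy at B3LYP-D3/TZVP in the gas phase (above the reactant as the data set optimised it on its own) came out 35.4 kcal/mol too low.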